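`COc1cccc(-[c:5]2[n:7][s:9][c:2](=O)[o:1]2)c1`

I start with the drawing. The aryl ring sits on C5, and it carries a methoxy group in the meta position. C2 carries the carbonyl oxygen outside the ring. The ring has five atoms. I walk round it: C5, N7, S9, C2, O1. Here is the step as drawn: `COc1cccc(-[c:5]2[n:7][s:9][c:2](=O)[o:1]2)c1>>COc1cccc([C:5]#[N+:7][S-:9])c1.O=[C:2]=[O:1]`.

As drawn, from left to right, this step is a loss of carbon dioxide from a 1,3,4-oxathiazol-2-one to a nitrile sulfide.

Two bonds break: C5-O1 and S9-C2. No new bond is marked as forming. C2 leaves with O1 and the carbonyl oxygen. C5, N7 and S9 stay with the aryl ring.

Now the forecaster's reasoning. The forecaster reasoned that S9-C2 should be the weaker of the two bonds. It thought the orbitals of sulfur and the carbonyl carbon a poor match. S9-C2 should stretch first, and C5-O1 should lag. The forecaster argued that breaking S9-C2 alone would leave a zwitterion with no resting place. The path should therefore pass one transition state without an intermediate. The forecaster reasoned that the departing small molecule was stable and the dipole high in energy. It expected the reaction energy to be near balance or modestly uphill. That should put the transition state near the middle of the path. It reasoned that this kind of ring would need heating, and it expected a barrier to match.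

I turn to the calculation and follow the path. I need a convention for the energies: barriers are counted from the minimum at the reactant end of the path; unless something else is named they are given in electronic energy, in the gas phase, at B3LYP-D3(BJ)/def2-SVP. By bond order is meant the Wiberg bond order in the IAO basis, by charge the IAO charge.

I begin with C5-O1 and S9-C2. At 1% of the stretch of the path in which the bonds change the electronic energy at B3LYP-D3(BJ)/def2-SVP in the gas phase is 6.0 kcal/mol above the minimum at the reactant end of the path, with C5-O1 at 1.46 Å (bond order 0.95), S9-C2 at 1.84 Å (0.98).

Where does the transition state lie? The transition state comes at 47% of the stretch of the path in which the bonds change. The blind forecast that the transition state would be central does not hold: the two breaking bonds have made 61% of their change in bond order at the transition state, on average: by that measure (under 40% early, over 60% late) it is late; where it lies on the way, in per cent of the stretch, is another measure.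

How high is the climb? The second level gives a barrier of 40.6 kcal/mol in electronic energy above the minimum at the reactant end of the path at ωB97M-V/def2-TZVP//B3LYP-D3(BJ)/def2-SVP in the gas phase. The level of the geometry gives a barrier of 33.1 kcal/mol in electronic energy above the minimum at the reactant end of the path at B3LYP-D3(BJ)/def2-SVP in the gas phase. The blind forecast of 33.0 kcal/mol for the barrier in electronic energy above the minimum at the reactant end of the path at B3LYP-D3(BJ)/def2-SVP in the gas phase came out 0.1 kcal/mol too low, which counts as a hit.

Which bond moves ahead, C5-O1 or S9-C2? The blind forecast that S9-C2 would change before C5-O1 along the path does not hold: along the path C5-O1 changes before S9-C2. C5-O1 reaches half of its change at 31% of the stretch of the path in which the bonds change, and S9-C2 reaches half of its change at 49% of that stretch.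

How many stages does the path take? The blind forecast that the path would run in one stage holds: along the path the bonds change in one stage.

I look once more at C5-O1 and S9-C2. At 76% of the stretch of the path in which the bonds change the electronic energy at B3LYP-D3(BJ)/def2-SVP in the gas phase is 25.9 kcal/mol above the minimum at the reactant end of the path, with C5-O1 at 2.34 Å (bond order 0.06), S9-C2 at 2.47 Å (0.24).

The point at 76% of that stretch is not the path's end: its energy stands 17.8 kcal/mol above the minimum at the product end of the path. The step carries a reaction energy in electronic energy between the minima at the two ends of the path at B3LYP-D3(BJ)/def2-SVP in the gas phase that comes to 8.1 kcal/mol.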